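In `C[Se@@:1](=[O:8])[C:7]1([CH3:4])CCCCCC1>>C[Se:1][OH:8].C1CCC[C:7](=[CH2:4])CC1`, the bond H4-O8 has to form, while H4-C4 and C7-Se1 have to break. The step drawn here, read from left to right, is a selenoxide syn elimination.

On the left, Se1 carries a methyl group, O8 and the ring carbon C7, and C7 also bears the methyl carbon C4. H4 moves from C4 to O8, Se1-O8 drops to a single bond, and C4-C7 rises to a double bond. The carbon ring has seven members on both sides of the arrow.

How high is the saddle point between these two ends? And how does that height vary with the kind of energy, the level of theory and the medium?

The height comes first. For this step, unless something else is named, barriers are counted from the reactant at its lowest located minimum and given in electronic energy, in the gas phase, at ωB97M-V/def2-TZVP//B3LYP-D3(BJ)/def2-SVP. The hydrogen transfer and the cleavage at selenium then face a 25.5 kcal/mol barrier above the reactant at its lowest located minimum, in electronic energy at ωB97M-V/def2-TZVP//B3LYP-D3(BJ)/def2-SVP in the gas phase.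

What becomes of that height once the vibrations are counted? The zero-point term leaves the step with a 22.2 kcal/mol barrier above the reactant at its lowest located minimum, in electronic energy with zero-point energy at ωB97M-V/def2-TZVP//B3LYP-D3(BJ)/def2-SVP in the gas phase. Enthalpy puts it at a 22.0 kcal/mol barrier above the reactant at its lowest located minimum, in enthalpy at ωB97M-V/def2-TZVP//B3LYP-D3(BJ)/def2-SVP in the gas phase.

And what of free energy? The harmonic treatment gives a 22.0 kcal/mol barrier above the reactant at its lowest located minimum, in free energy (harmonic, 1 atm) at ωB97M-V/def2-TZVP//B3LYP-D3(BJ)/def2-SVP in the gas phase. The other treatment of the low modes brings a 22.2 kcal/mol barrier above the reactant at its lowest located minimum, in free energy (low modes after Grimme, 1 atm) at ωB97M-V/def2-TZVP//B3LYP-D3(BJ)/def2-SVP in the gas phase.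

The standard state of a free energy names the concentration at which each dissolved species is taken to be present. On that footing, the harmonic figure is a 22.0 kcal/mol barrier above the reactant at its lowest located minimum, in free energy (harmonic, 1 M) at ωB97M-V/def2-TZVP//B3LYP-D3(BJ)/def2-SVP in the gas phase. Its counterpart with the other low-mode treatment is a 22.2 kcal/mol barrier above the reactant at its lowest located minimum, in free energy (low modes after Grimme, 1 M) at ωB97M-V/def2-TZVP//B3LYP-D3(BJ)/def2-SVP in the gas phase. At the level of the geometries themselves, the barrier, counted from the reactant at its lowest located minimum, falls by 3.5 kcal/mol when free energy (harmonic, 1 M) takes the place of electronic energy at B3LYP-D3(BJ)/def2-SVP in the gas phase.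

How much does the height depend on the functional and the basis set? With the structures held fixed, one set of structures, the saddle point and the minima on both sides as optimised at B3LYP-D3(BJ)/def2-SVP, gives a barrier in electronic energy above the reactant at its lowest located minimum in the gas phase of 17.3 kcal/mol at B3LYP-D3(BJ)/def2-SVP, 21.8 kcal/mol at PBE0-D3(BJ)/def2-TZVP, 23.1 kcal/mol at ωB97X-D/def2-SVP and 25.5 kcal/mol at ωB97M-V/def2-TZVP. Measured against the level of the geometries, going from B3LYP-D3(BJ)/def2-SVP to PBE0-D3(BJ)/def2-TZVP//B3LYP-D3(BJ)/def2-SVP, in electronic energy in the gas phase, raises the barrier, counted from the reactant at its lowest located minimum, by 4.5 kcal/mol. In the same comparison, going from B3LYP-D3(BJ)/def2-SVP to ωB97X-D/def2-SVP//B3LYP-D3(BJ)/def2-SVP, in electronic energy in the gas phase, raises the barrier, counted from the reactant at its lowest located minimum, by 5.8 kcal/mol.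

What does a surrounding medium do to the saddle point? For the one solvent, going from the gas phase to a conductor-like polarizable continuum model of acetonitrile at B3LYP-D3(BJ)/def2-SVP, in electronic energy, raises the barrier, counted from the reactant at its lowest located minimum, by 2.3 kcal/mol. A second description of that solvent has it that going from the gas phase to the SMD (solvation model based on density) continuum model of acetonitrile at B3LYP-D3(BJ)/def2-SVP, in electronic energy, raises the barrier, counted from the reactant at its lowest located minimum, by 1.8 kcal/mol. Turning to the other solvent, going from the gas phase to a conductor-like polarizable continuum model of toluene at B3LYP-D3(BJ)/def2-SVP, in electronic energy, raises the barrier, counted from the reactant at its lowest located minimum, by 1.2 kcal/mol. Its second description says that going from the gas phase to the SMD (solvation model based on density) continuum model of toluene at B3LYP-D3(BJ)/def2-SVP, in electronic energy, moves the barrier, counted from the reactant at its lowest located minimum, by 0.7 kcal/mol: the two values count as about the same.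

Where does the step lead? Two molecules leave the path, `C[Se]O` and `C=C1CCCCCC1`. The step closes with a reaction energy that comes to -6.7 kcal/mol between the minima at the two ends of the path, in electronic energy at B3LYP-D3(BJ)/def2-SVP in the gas phase. It also carries a reaction energy that comes to -3.9 kcal/mol between the minima at the two ends of the path, in electronic energy at ωB97M-V/def2-TZVP//B3LYP-D3(BJ)/def2-SVP in the gas phase.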